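Take the reaction as drawn, and read off with me which groups sit on the reacting atoms: `COC(=O)[C:4]1=[C:8](C(=O)N(C)C)[C@@H:6]2O[C@H:7]1[CH:1]=[CH:3]2>>COC(=O)[C:4]#[C:8]C(=O)N(C)C.o1[cH:6][cH:3][cH:1][cH:7]1`. As drawn, from left to right, this step is a retro-Diels-Alder loss of an alkyne from a 7-oxanorbornadiene to a furan. What do you see on the left? You see one bicyclic molecule, a six-membered carbon ring spanned by one oxygen bridge. What sits on C4 and C8, the two carbons of the substituted double bond? C4 carries the methyl ester group, C8 carries the dimethylamide group, and neither has a hydrogen. Next to them stand C7 and C6: C7 is bonded to C4, C6 is bonded to C8, each has one hydrogen, and the oxygen bridge joins the two. C1 and C3, each with one hydrogen, make up the other double bond of the reactant, with C1 bonded to C7 and C3 bonded to C6. And on the right? You have two separate molecules. One is the alkyne `COC(=O)[C:4]#[C:8]C(=O)N(C)C`, with the ester group on C4 and the dimethylamide group on C8. The other is furan, `[cH:1]1[cH:3][cH:6]o[cH:7]1`, a five-membered ring of one oxygen and four carbons. Which bonds are gone? Two bonds break, C6-C8 and C7-C4. Which are new? You will find no bond between atoms that were unconnected in the reactant. The remaining changes are in the order of existing bonds: C4-C8 rises to a triple bond, C6-C3 and C1-C7 gain double-bond character, and C3-C1 drops to a single bond. The energies are electronic, in the gas phase; each reaction energy is taken between the separate, relaxed molecules of the two sides; the geometries come from B3LYP-D3(BJ)/def2-SVP and stay the same at both levels. The reaction energy of this step is 22.4 kcal/mol at B3LYP-D3(BJ)/def2-SVP, 16.4 kcal/mol at B3LYP-D3(BJ)/def2-TZVP; the shift is -6.0 kcal/mol. For this class (242 counted steps), the shift has a median of -4.5 kcal/mol, eight of ten from -6.1 kcal/mol to -3.8 kcal/mol; this step, one of those counted, lies inside that span. For a further step of this class, its reaction energy at B3LYP-D3(BJ)/def2-SVP less 4.5 kcal/mol stands for the one at B3LYP-D3(BJ)/def2-TZVP; 1.6 kcal/mol is the margin (how far that span reaches from its median); that margin is on the change of level alone. On this step: 22.4 kcal/mol less 4.5 kcal/mol gives 17.9 kcal/mol, against 16.4 kcal/mol at B3LYP-D3(BJ)/def2-TZVP, 1.5 kcal/mol away, inside the margin. This step's reaction energy is better taken from ωB97M-V/def2-TZVP, which on the same geometries gives +24.4 kcal/mol.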